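The forecaster had the drawn structures, the bonds that change, the level and the medium to go on, and no number from the calculation. The step as drawn is `C[C:5]#[N+:1][N-:2]c1ccccc1.OC[C:3]#[CH:6]>>C[c:5]1[n:1][n:2](-c2ccccc2)[c:3](CO)[cH:6]1`. As drawn, from left to right, this step is a 1,3-dipolar cycloaddition of a nitrile imine to an alkyne. Partner A is `C[C:5]#[N+:1][N-:2]c1ccccc1`, which bears N1, N2 and C5, and partner B is `[CH:6]#[C:3]CO`, which bears C3 and C6.

Start with the drawing. C5 carries a methyl group, N2 carries a phenyl ring, C3 carries a hydroxymethyl group, and C6 is the terminal carbon of the alkyne and keeps its hydrogen. Two bonds form, C5-C6 and N2-C3. The product is drawn with a five-membered ring.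

The forecaster reasoned that C5 would be the more nucleophilic end of the dipole and that the terminal carbon C6 would be the more open end of the alkyne. It reasoned that the phenyl ring would draw off part of the lone pair on N2 and that the hydroxymethyl group on C3 would get in the way. The forecaster expected N2-C3 to be distinctly longer and less developed than C5-C6 at the transition state. The forecaster judged the dipole reactive and the alkyne a good partner, and it expected the ring closure to release a great deal of energy. It expected an early transition state with long forming bonds, and it guessed a figure for the barrier and for each forming bond.

Now to the calculation. It locates the saddle point, with a single imaginary frequency of 359i cm-1. In that motion C5-C6 makes up 86% of the stretching of the two forming bonds in the imaginary mode, and N2-C3 makes up 14% of the stretching of the two forming bonds in the imaginary mode.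

Next, the geometry of that structure. The optimised saddle point has C5-C6 measuring 2.21 Å at the transition state, and the forecast of 2.20 Å for C5-C6 came out 0.01 Å too short, which counts as a hit. The other new bond comes in with N2-C3 measuring 2.68 Å, and the forecast of 2.50 Å for N2-C3 came out 0.18 Å too short. Once the ring has closed, the path ends with C5-C6 measuring 1.42 Å at the product end of the path and N2-C3 measuring 1.38 Å.

Bond orders come next: the bond orders are of Wiberg's kind, in the IAO basis and the charges are IAO charges, at B3LYP-D3(BJ)/def2-SVP. The two new bonds stand at a bond order of 0.26 for C5-C6 at the transition state and a bond order of 0.13 for N2-C3. The two triple bonds of the drawing sit at a bond order of 2.12 for C5-N1 and a bond order of 2.62 for C6-C3. How far has each new bond come? C5-C6 has made 20% of its change in bond order, and N2-C3 has made 11% of its change in bond order. On average the two forming bonds stand at 15% of their change in bond order. The blind forecast that the transition state would be early holds: the transition state is early. Along the path the bonds change in one stage.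

Which way does the charge go? Partner A comes with the HOMO of partner A at -5.4 eV at B3LYP-D3(BJ)/def2-SVP and the LUMO of partner A at -1.0 eV at B3LYP-D3(BJ)/def2-SVP. Partner B comes with the HOMO of partner B at -7.5 eV at B3LYP-D3(BJ)/def2-SVP and the LUMO of partner B at 0.4 eV at B3LYP-D3(BJ)/def2-SVP. Across the two pairings, the gap from the HOMO of partner B to the LUMO of partner A at B3LYP-D3(BJ)/def2-SVP, 6.5 eV, is larger than the gap from the HOMO of partner A to the LUMO of partner B at B3LYP-D3(BJ)/def2-SVP, 5.8 eV. At the saddle point, partner A has given up 0.05 e of charge at the transition state, and partner B has taken up 0.05 e of charge at the transition state.

That leaves the energies, and for these here the level is ωB97X-D/def2-TZVP//B3LYP-D3(BJ)/def2-SVP in the gas phase, energies are told in free energy (harmonic, 1 M) and a barrier is measured from the complex of the two partners, save where something else is named. Getting the partners into shape has its price, and the electronic distortion energy of partner B at B3LYP-D3(BJ)/def2-SVP in the gas phase, 5.2 kcal/mol, is smaller than that of partner A, 10.1 kcal/mol. On the other side of the ledger stands an electronic interaction energy of -20.0 kcal/mol between the two distorted partners at the transition state at B3LYP-D3(BJ)/def2-SVP in the gas phase. Over the whole step the calculation records a reaction energy of -90.7 kcal/mol at ωB97X-D/def2-TZVP//B3LYP-D3(BJ)/def2-SVP in the gas phase, in free energy (harmonic, 1 M), between the minima at the two ends of the path. For the climb itself it gives a 15.8 kcal/mol barrier at ωB97X-D/def2-TZVP//B3LYP-D3(BJ)/def2-SVP in the gas phase, in free energy (harmonic, 1 M), above the complex of the two partners. The blind forecast of 15.0 kcal/mol for the barrier in free energy (harmonic, 1 M) above the complex of the two partners at ωB97X-D/def2-TZVP//B3LYP-D3(BJ)/def2-SVP in the gas phase came out 0.8 kcal/mol too low, which counts as a hit.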